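Faced with `COC[N:9]=[N+:3]=[N-:5].CCO[C:7](C)=[CH2:2]>>CCO[C@:7]1(C)[N:9](COC)[N:3]=[N:5][CH2:2]1`, the forecaster reasoned first that the ethoxy group on C7 would push electron density onto C2. As drawn, from left to right, this step is a 1,3-dipolar cycloaddition of an azide to an alkene. Partner A is `COC[N:9]=[N+:3]=[N-:5]`, which bears N3, N5 and N9, and partner B is `[CH2:2]=[C:7](C)OCC`, which bears C2 and C7. In the azide the three nitrogens form a chain, with N9 attached to the methoxymethyl group and N5 at the free end. In the alkene, C7 bears the ethoxy and methyl groups, and C2 is the methylene end of the double bond. Two bonds form, N9-C7 and N5-C2. The product is a ring of five atoms. In it, C7-C2 drops to a single bond, and N9-N3 drops to a single bond as well.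

The forecaster concluded that C2 would be the nucleophilic end of the alkene, and it reasoned that N5 would be the electrophilic end of the azide. The strongest orbital interaction should therefore lie between C2 and N5, and that bond should be well advanced at the transition state. The forecaster expected N9-C7 to lag because it joins the oxygen-bearing, more substituted carbon to the nitrogen with the methoxymethyl group. Both bonds should still be long at the transition state, with N5-C2 the shorter of the two. The forecaster reasoned that bending the azide and pyramidalizing the alkene would cost energy before any stabilizing interaction paid off. It argued that a narrower frontier gap and a polarized path should reduce that cost. The forecaster pictured a central transition state, with both forming bonds still long and the azide already bent.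

How high is the climb from the two separate molecules? Unless the sentence names something else, read every energy as electronic energy at ωB97M-V/def2-TZVP on geometries from B3LYP-D3(BJ)/def2-SVP in the gas phase and every barrier as measured from the separated molecules. One set of structures, the saddle point and the minima on both sides as optimised at B3LYP-D3(BJ)/def2-SVP, gives a barrier in electronic energy above the separated molecules in the gas phase of 13.8 kcal/mol at B3LYP-D3(BJ)/def2-SVP, 19.9 kcal/mol at B3LYP-D3(BJ)/def2-TZVP, 17.9 kcal/mol at M06-2X/6-31G(d), 19.6 kcal/mol at PBE0-D3(BJ)/def2-TZVP and 22.4 kcal/mol at ωB97M-V/def2-TZVP. The blind forecast of 17.0 kcal/mol for the barrier in electronic energy above the separated molecules at ωB97M-V/def2-TZVP//B3LYP-D3(BJ)/def2-SVP in the gas phase turned out 5.4 kcal/mol too low. The ring closure itself comes out with a reaction energy of -32.2 kcal/mol at ωB97M-V/def2-TZVP//B3LYP-D3(BJ)/def2-SVP in the gas phase, in electronic energy, between the separate, relaxed molecules of the two sides. Splitting the saddle point into its two partners gives one further account of the climb. The 27.3 kcal/mol of electronic energy to distort partner A, the 10.5 kcal/mol of electronic energy to distort partner B and the electronic interaction energy of -24.0 kcal/mol between them add up to the barrier of 13.8 kcal/mol in electronic energy above the separated molecules at B3LYP-D3(BJ)/def2-SVP in the gas phase. The surrounding medium comes next. At B3LYP-D3(BJ)/def2-SVP, in electronic energy, the SMD (solvation model based on density) continuum model of acetonitrile in place of the gas phase moves the barrier, counted from the separated molecules, by 0.6 kcal/mol: the two values count as about the same.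

What does the saddle point look like? It is a true saddle, with a single imaginary frequency of 364i cm-1. In the optimised structure the calculation finds N9-C7 at 2.30 Å at the transition state. The forecast of 2.45 Å for N9-C7 turned out 0.15 Å too long, which counts as a hit. At the methylene end the structure has N5-C2 at 2.01 Å. The forecast of 2.15 Å for N5-C2 turned out 0.14 Å too long, which counts as a hit.

How far have the two new bonds come at that point? The charges are IAO charges and the bond orders are of Wiberg's kind, in the IAO basis, at B3LYP-D3(BJ)/def2-SVP. The saddle point shows N9-C7 with a bond order of 0.23 at the transition state and N5-C2 with a bond order of 0.46. Within the old skeletons the same structure has N9-N3 with a bond order of 1.41, C7-C2 with a bond order of 1.41 and N3-N5 with a bond order of 1.99. Set against the two ends of the path, N9-C7 stands at 25% of its change in bond order, and N5-C2 stands at 46% of its change in bond order. The two forming bonds have made 35% of their change in bond order on average. The blind forecast that the transition state would be central does not hold: the transition state is early.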